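`C=C/[CH:6]=[CH:1]\[CH:2]=[CH:5]/[CH2:7]c1ccc(F)cc1>>C=C[CH2:6]/[CH:1]=[CH:2]\[CH:5]=[CH:7]\c1ccc(F)cc1`

`C=C/[CH:6]=[CH:1]\[CH:2]=[CH:5]/[CH2:7]C(C)(C)C>>C=C[CH2:6]/[CH:1]=[CH:2]\[CH:5]=[CH:7]\C(C)(C)C`

One class holds both reactions shown: taken from left to right as drawn, either one is a [1,5]-sigmatropic hydrogen shift.

The single change between the two structures is the group on C7: a 4-fluorophenyl group in the 4-fluorophenyl member, a tert-butyl group in the tert-butyl member. On the left-hand side of each reaction stands an open-chain triene. Its reacting stretch runs C7, C5, C2, C1, C6, with C7 a saturated carbon that carries H7 and C6 an alkene carbon. On the right-hand side stands an isomeric open-chain triene, in which C6 is the saturated carbon carrying the former H7 and C7 is an alkene carbon. For both members, the H7-C6 bond forms and the H7-C7 bond breaks. C7-C5 rises to a double bond, and C2-C1 rises to a double bond. C5-C2 drops to a single bond, and C1-C6 drops to a single bond. The changed group therefore stands directly on an atom whose bonds change, and it does so on both sides. On the left-hand side, its carbon neighbour C7 is the atom that holds H7. On the right-hand side, C7 is one end of the new double bond to C5, and H7 stands four carbons along the chain from it, on C6.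

A reaction energy is, for both members, the difference between the reactant and the product, each at its lowest located minimum, left-hand side subtracted from right-hand side; the same structures, those optimised at B3LYP-D3(BJ)/def2-SVP, are used at both levels; reaction energies are ranked with their signs, the more negative being the lower, and not ranked at 1.0 kcal/mol or less apart; the reaction energies compared are electronic ones, for the gas phase.

At M06-2X/def2-TZVP, 0.5 kcal/mol is computed as the reaction energy of the 4-fluorophenyl member, 4.1 kcal/mol as that of the tert-butyl member: the 4-fluorophenyl member is lower in reaction energy by 3.6 kcal/mol.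

At ωB97M-V/def2-TZVP the 4-fluorophenyl member shows a reaction energy of 0.5 kcal/mol, the tert-butyl member one of 3.3 kcal/mol; the two differ by 2.8 kcal/mol, with the 4-fluorophenyl member the lower.

The difference, the tert-butyl member's reaction energy less the 4-fluorophenyl member's, is what a formal exchange would cost or give: the tert-butyl member's reaction forwards together with the 4-fluorophenyl member's backwards.

Between M06-2X/def2-TZVP and ωB97M-V/def2-TZVP the shifts in reaction energy are 0.0 kcal/mol for the 4-fluorophenyl member, -0.8 kcal/mol for the tert-butyl member; the difference reads +3.6 kcal/mol at M06-2X/def2-TZVP and +2.8 kcal/mol at ωB97M-V/def2-TZVP and so changes by 0.8 kcal/mol.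

From 105 reactions of this class 146 pairs were formed and counted: a pair's difference changes by a median of 0.2 kcal/mol, against 0.6 kcal/mol for a reaction energy alone, both as sizes; in eight pairs out of ten the change is 0.6 kcal/mol or less; ranking is possible at M06-2X/def2-TZVP for 65 pairs: at ωB97M-V/def2-TZVP the ranking comes out the same in 63, opposite in none, too close to call in 2; that count includes this pair.

In the case of one more pair from this class, the difference at M06-2X/def2-TZVP serves as the estimate at ωB97M-V/def2-TZVP, to within 0.6 kcal/mol eight times out of ten; of the 65 ranked pairs the ranking survives in 63; for a single reaction energy the median shift is 0.6 kcal/mol, two times the difference's 0.2 kcal/mol or more; the 0.6 kcal/mol reflects how the differences scatter, not how accurate either level is.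

This pair: a change of 0.8 kcal/mol in the difference, outside the 0.6 kcal/mol that covers eight pairs in ten; and the 4-fluorophenyl member keeps the lower reaction energy from M06-2X/def2-TZVP to ωB97M-V/def2-TZVP.

How often such an estimate holds was counted on some computed cases of the class; for further cases it may hold less often.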